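Notes for later, starting from the drawing: `c1ccc(C[S@@:6]([CH2:5][CH:4]=[CH2:1])=[O:2])cc1>>c1ccc(C[S:6][O:2][CH2:1][CH:4]=[CH2:5])cc1`. On the left, S6 carries the oxygen O2, a benzyl group and an allyl chain.

The step drawn here, read from left to right, is a [2,3]-sigmatropic rearrangement of an allylic sulfoxide or selenoxide (the Mislow-Evans type).

The reactant is allyl benzyl sulfoxide, with S6 a stereocentre drawn with a defined configuration. The allyl chain is attached to S6 through the methylene C5. Next to C5 stands C4, which carries one hydrogen, and C1 is the methylene end of the alkene. The product is a sulfenate ester, allyl benzyl sulfenate: S6 carries the benzyl group and O2, has no stereo mark, and O2 carries the allyl chain through C1. Bond by bond, the new bond C1-O2 forms and C5-S6 breaks. C1-C4 drops to a single bond, C4-C5 rises to a double bond, and S6-O2 drops to a single bond. C5 is the methylene end of the alkene in the product. At the saddle point, the reacting atoms C1, C4, C5, S6 and O2 form a ring of five atoms.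

Barriers are told in electronic energy, at B3LYP-D3(BJ)/def2-SVP; the zero of every barrier is the reactant at its lowest located minimum; a solvent model enters by single points alone, on the geometries optimised in the gas phase. This step's barrier is 15.0 kcal/mol in the gas phase and 16.2 kcal/mol in a conductor-like polarizable continuum model of toluene: the change of medium shifts the barrier by +1.2 kcal/mol. In the class as counted, 157 steps, the same change of medium shifts the barrier by +1.5 kcal/mol in the median, and by +1.0 kcal/mol to +1.8 kcal/mol in eight of ten; this step, itself counted, lies within that span. With a further step of the class in view, the barrier in the conductor-like model of toluene is estimated as the one in the gas phase plus 1.5 kcal/mol, in most cases within 0.5 kcal/mol, the farthest that the span runs from its median; the margin speaks of the shift alone and leaves open whether the continuum model is right. This step's barrier by the rule is 15.0 kcal/mol plus 1.5 kcal/mol, which is 16.5 kcal/mol, and the calculation in the conductor-like model of toluene has 16.2 kcal/mol, a distance of 0.3 kcal/mol, inside the margin; without the 1.5 kcal/mol of the rule the gap is 1.2 kcal/mol.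

How often such an estimate holds was counted on some computed cases of the class; for further cases it may hold less often.

This step's gas-phase barrier is better taken from ωB97M-V/def2-TZVP, which on the same geometries gives 27.1 kcal/mol.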